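What sits on the reacting atoms of `CC(C)(C)[C:6]#[N+:3][S-:1]`? A tert-butyl group stands on C6, and C6 is triply bonded to N3. N3 carries the positive formal charge and the terminal sulfur S1 the negative one.

What sits on the reacting atoms of `CS[CH:8]=[CH2:4]`? C8 bears one hydrogen and a methylsulfanyl group, joined through that group's sulfur. C4 is a methylene end, doubly bonded to C8.

What stands on the other side? It is one neutral molecule, `CS[C@@H:8]1[C:6](C(C)(C)C)=[N:3][S:1][CH2:4]1`, with a five-membered ring of S1, N3, C6, C8 and C4.

The step drawn here, read from left to right, is a 1,3-dipolar cycloaddition of a nitrile sulfide to an alkene.

Which bonds are new, and which are gone? Two bonds form, C6-C8 and S1-C4. Neither partner loses an atom, and no bond breaks as drawn. C8-C4 drops to a single bond. C6-N3, a triple bond on the left, is a double bond in the ring.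

What does each reacting atom carry on the product side? S1 is bonded to N3 and C4, and neither N3 nor S1 bears a formal charge. C4 is a ring methylene. C8 is a stereocentre, drawn with one configuration, and bears the methylsulfanyl group, one hydrogen, C6 and C4.

Electronic energies in the gas phase are used throughout; the geometries come from B3LYP-D3(BJ)/def2-SVP and stay the same at both levels; by reaction energy is meant the difference between the separate, relaxed molecules of the two sides. The reaction energy of this step is -30.9 kcal/mol at B3LYP/def2-SVP, -43.3 kcal/mol at B3LYP-D3(BJ)/def2-SVP, a shift of -12.4 kcal/mol. Within the class, over 792 counted steps, shifts run from -11.9 kcal/mol to -8.1 kcal/mol in eight cases of ten, with a median of -10.1 kcal/mol; among those counted, this step lies under that span. As to a further step of the class, its reaction energy at B3LYP/def2-SVP less 10.1 kcal/mol stands for the one at B3LYP-D3(BJ)/def2-SVP, with a margin of 2.0 kcal/mol, as far as that span reaches from the median; the margin tells how well the one level can stand in for the other in this class, not how accurate either is. This step by the rule: -30.9 kcal/mol less 10.1 kcal/mol comes to -41.0 kcal/mol; the calculation at B3LYP-D3(BJ)/def2-SVP has -43.3 kcal/mol; the difference, 2.3 kcal/mol, is outside the margin.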